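Let us put the step on the board: `C[Se@:3](=[O:8])[CH:9]1CC(CC#N)(CC#N)[CH2:5]1>>C[Se:3][OH:8].N#CCC1(CC#N)C[CH:9]=[CH:5]1`.

H5-O8 forms. H5-C5 breaks, and C9-Se3 breaks in the same step. So we have one bond to form and two to break, and C5-C9 rises to a double bond while Se3-O8 drops to a single bond as drawn. Now we read the reactant, `C[Se@:3](=[O:8])[CH:9]1CC(CC#N)(CC#N)[CH2:5]1`, slowly. Se3 carries a methyl group, O8 and the ring carbon C9, and C5 is the ring neighbour of C9. The ring carbon next to C5 bears two cyanomethyl groups. The carbon ring of the reactant has four members, and the alkene on the product side has four ring members as well. Two molecules come out, `C[Se:3][OH:8]` and `N#CCC1(CC#N)[CH:5]=[CH:9]C1`, and in the first of them O8 carries the former H5.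

The step drawn here, read from left to right, is a selenoxide syn elimination.

We have three questions for the board. How high is the saddle point of this step? What does the step cost from one side to the other? And how far do those two numbers differ from level to level?

The saddle point and the minima on both sides are optimised at B3LYP-D3(BJ)/def2-SVP, and each of the other levels we take up is a single point on those structures. Unless something else is named, barriers are counted from the reactant at its lowest located minimum and given in electronic energy, in the gas phase, at B3LYP-D3(BJ)/def2-SVP.

We start with the level of the structures themselves. Here the calculation gives a barrier that comes to 23.1 kcal/mol in electronic energy above the reactant at its lowest located minimum at B3LYP-D3(BJ)/def2-SVP in the gas phase. For the whole step we write down a reaction energy of 13.0 kcal/mol in electronic energy between the separate, relaxed molecules of the two sides at B3LYP-D3(BJ)/def2-SVP in the gas phase.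

Now we leave the structures alone and change the level. What does B3LYP/6-31G(d) make of this saddle point? That single point yields a barrier that comes to 24.4 kcal/mol in electronic energy above the reactant at its lowest located minimum at B3LYP/6-31G(d)//B3LYP-D3(BJ)/def2-SVP in the gas phase. Going from B3LYP-D3(BJ)/def2-SVP to B3LYP/6-31G(d)//B3LYP-D3(BJ)/def2-SVP, in electronic energy in the gas phase, raises the barrier, counted from the reactant at its lowest located minimum, by 1.3 kcal/mol. Across the whole step we have a reaction energy of 6.2 kcal/mol in electronic energy between the separate, relaxed molecules of the two sides at B3LYP/6-31G(d)//B3LYP-D3(BJ)/def2-SVP in the gas phase.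

Next on the board is B3LYP-D3(BJ)/6-31G(d), with the same basis set as the level before it. Its single point brings a barrier that comes to 25.5 kcal/mol in electronic energy above the reactant at its lowest located minimum at B3LYP-D3(BJ)/6-31G(d)//B3LYP-D3(BJ)/def2-SVP in the gas phase. Going from B3LYP-D3(BJ)/def2-SVP to B3LYP-D3(BJ)/6-31G(d)//B3LYP-D3(BJ)/def2-SVP, in electronic energy in the gas phase, raises the barrier, counted from the reactant at its lowest located minimum, by 2.4 kcal/mol. The two sides of the step stand apart by a reaction energy of 14.9 kcal/mol in electronic energy between the separate, relaxed molecules of the two sides at B3LYP-D3(BJ)/6-31G(d)//B3LYP-D3(BJ)/def2-SVP in the gas phase.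

Then we turn to a second functional, and we take it first with the basis set of the structures: PBE0-D3(BJ)/def2-SVP. What do we find there? The saddle point comes out with a barrier that comes to 23.9 kcal/mol in electronic energy above the reactant at its lowest located minimum at PBE0-D3(BJ)/def2-SVP//B3LYP-D3(BJ)/def2-SVP in the gas phase. Going from B3LYP-D3(BJ)/def2-SVP to PBE0-D3(BJ)/def2-SVP//B3LYP-D3(BJ)/def2-SVP, in electronic energy in the gas phase, moves the barrier, counted from the reactant at its lowest located minimum, by 0.8 kcal/mol: the two values count as about the same. The whole step carries a reaction energy of 16.0 kcal/mol in electronic energy between the separate, relaxed molecules of the two sides at PBE0-D3(BJ)/def2-SVP//B3LYP-D3(BJ)/def2-SVP in the gas phase.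

One line remains on the board, the same functional with a third basis set, PBE0-D3(BJ)/def2-TZVP. The whole step now stands at a reaction energy of 16.1 kcal/mol in electronic energy between the separate, relaxed molecules of the two sides at PBE0-D3(BJ)/def2-TZVP//B3LYP-D3(BJ)/def2-SVP in the gas phase. For the saddle point we note a barrier that comes to 27.0 kcal/mol in electronic energy above the reactant at its lowest located minimum at PBE0-D3(BJ)/def2-TZVP//B3LYP-D3(BJ)/def2-SVP in the gas phase. Going from B3LYP-D3(BJ)/def2-SVP to PBE0-D3(BJ)/def2-TZVP//B3LYP-D3(BJ)/def2-SVP, in electronic energy in the gas phase, raises the barrier, counted from the reactant at its lowest located minimum, by 3.9 kcal/mol.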